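As drawn, the reactant `N[C@H:8]([CH:5]=O)[C@@H:4](O)[CH2:3]O` is a chain of four carbon atoms. C8 carries the amino group and the formyl carbon C5. Its neighbour C4 carries a hydroxyl group and is joined to C3, a methylene carbon with a hydroxyl group of its own. The products are `N/[CH:8]=[CH:4]\O` and `O=[CH:5][CH2:3]O`. In the second of them the formyl carbon is attached to C3, so a carbon skeleton has been rearranged as well as cut. C3-C5 forms. C4-C3 breaks, and C8-C5 breaks. C4-C8 rises to a double bond. No bond to hydrogen is on the list of changes, and the four carbon atoms C8, C4, C3 and C5 make up a ring of four atoms at the transition state.

What would one expect from these structures alone? The forecaster reasoned that three carbon-carbon bonds would have to reorganise within a four-centre array, and it expected a very costly passage. It thought that the amino group and the hydroxyl group flanking C4-C8 would support the developing double bond. The forecaster held that the hydroxyl group on C3 could stabilise positive character on the departing carbon. C4-C3 was therefore expected to stretch before C3 attaches itself to C5. The forecaster argued that the heavy-atom reorganisation would by then be largely done, so that the transition state should come late. It pictured a path in two stages, in which the loosening of C4-C3 would be followed by the making of C3-C5 along with the release of C8-C5.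

Two conventions are needed to follow the path: what follows is electronic energy at B3LYP-D3(BJ)/def2-SVP in the gas phase wherever nothing else is named, with each barrier counted from the minimum at the reactant end of the path, and the bond orders are of Wiberg's kind, in the IAO basis. The place to start is the reactant end, where the question is how the three sigma bonds stand: at 2% of the stretch of the path in which the bonds change the electronic energy at B3LYP-D3(BJ)/def2-SVP in the gas phase is 26.7 kcal/mol above the minimum at the reactant end of the path, with C3-C5 at 2.42 Å (bond order 0.05), C4-C3 at 1.81 Å (0.83), C8-C5 at 1.50 Å (0.98).

How high is the summit? The calculation gives a barrier of 61.5 kcal/mol in electronic energy above the minimum at the reactant end of the path at B3LYP-D3(BJ)/def2-SVP in the gas phase. On the same geometries it gives a barrier of 66.5 kcal/mol in electronic energy above the minimum at the reactant end of the path at ωB97M-V/def2-TZVP//B3LYP-D3(BJ)/def2-SVP in the gas phase. On the height of the summit, the blind forecast of 55.0 kcal/mol for the barrier in electronic energy above the minimum at the reactant end of the path at B3LYP-D3(BJ)/def2-SVP in the gas phase came out 6.5 kcal/mol too low.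

Where on the path does this summit lie? According to the calculation, the transition state comes at 42% of the stretch of the path in which the bonds change. On its position, the blind forecast that the transition state would be late does not hold: judged by how far the bond changes have come, the transition state is central.

Beyond the summit the bond to watch is the one that still holds the formyl carbon to C8. On the product side of the path, at 75% of the stretch of the path in which the bonds change the electronic energy at B3LYP-D3(BJ)/def2-SVP in the gas phase is 38.8 kcal/mol above the minimum at the reactant end of the path, with C3-C5 at 1.55 Å (bond order 0.95), C4-C3 at 2.66 Å (0.01), C8-C5 at 1.93 Å (0.42).

Do the bonds change as one group? For the bond from C8 to the formyl carbon the calculation gives a definite statement: along the path C8-C5 lags behind C3-C5, and along the path C8-C5 lags behind C4-C3. For the other pair, the blind forecast that C4-C3 would change before C3-C5 along the path has the bond orders above leaning in its favour: they put C4-C3 ahead, though the lead is not wide enough on every measure for a firm call. As to the form of the path as a whole, the forecast that the path would run in two stages does not hold: the path runs in one stage.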